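Start with the groups around the reacting atoms in `CC(C)[C:3]([C-:4](C(F)(F)F)[N+:7](C)=[CH2:5])=[O:1]>>CC(C)[C:3]1=[C:4](C(F)(F)F)[N:7](C)[CH2:5][O:1]1`. As drawn, from left to right, this step is a ring closure of an acyl azomethine ylide to a 4-oxazoline. In the ylide, C4 carries the formal negative charge and bears a trifluoromethyl group; it is bonded to the acyl carbon C3 on one side and to N7 on the other. C3 is a carbonyl carbon with an isopropyl group, and its oxygen is O1. N7 carries the formal positive charge and a methyl group, and it is double-bonded to C5, a methylene end with two hydrogens. One bond forms, C5-O1, joining the carbonyl oxygen to that methylene end. In the same step N7-C5 drops to a single bond, C3-O1 drops to a single bond, and C4-C3 rises to a double bond. The new ring in the neutral product `CC(C)[C:3]1=[C:4](C(F)(F)F)[N:7](C)[CH2:5][O:1]1` has five members, O1, C3, C4, N7 and C5, and N7 is now an uncharged amine nitrogen. On geometries from B3LYP-D3(BJ)/def2-SVP throughout: electronic energies in the gas phase, with barriers from the reactant at its lowest located minimum. This step's barrier is 3.4 kcal/mol at B3LYP-D3(BJ)/def2-SVP and 1.4 kcal/mol at ωB97M-V/def2-TZVP: it moves by -2.0 kcal/mol. The moves of 55 steps computed alike in its class have the median -2.0 kcal/mol; eight of ten are found in the span from -2.6 kcal/mol to -0.7 kcal/mol: this step lies inside that span. On a next step computed alike the B3LYP-D3(BJ)/def2-SVP barrier and the class's median together estimate the barrier that ωB97M-V/def2-TZVP would give, allowance 1.3 kcal/mol: eight of ten or more of the counted steps lay inside. By themselves this step's two barriers differ by 2.0 kcal/mol; after the median is added the sum, 1.4 kcal/mol, stands 0.0 kcal/mol away, within the allowance. This step belongs to the 55 steps counted.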